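Start with the bonds to be made and broken, and read their labels off the reaction as drawn: `Fc1ccc([N:1]=[N+:7]=[N-:2])cc1.C[C:5]#[C:6]C(F)(F)F>>C[c:5]1[n:1](-c2ccc(F)cc2)[n:7][n:2][c:6]1C(F)(F)F`. The step drawn here, read from left to right, is a 1,3-dipolar cycloaddition of an azide to an alkyne. Which bonds are they? Two bonds form, N1-C5 and N2-C6, and none is drawn as breaking. What do you have on the left? The azide is a chain of three nitrogens on a benzene ring: N1 is the atom bonded to that ring, N7 is the middle atom with a formal plus charge, and N2 is the end atom with a formal minus charge. A fluorine stands on the benzene ring, para to N1. The alkyne is a chain of four carbons with the triple bond C5-C6 in the middle: C5 carries a methyl group and C6 a trifluoromethyl group. Which end meets which? N1, the nitrogen with the aryl group, bonds to the methyl-bearing C5, and N2, the terminal nitrogen, bonds to the trifluoromethyl-bearing C6. And the bonds already there? C5-C6 is drawn as a triple bond in the alkyne and N7-N2 as a double bond in the azide, and the product has both as bonds of its ring. What is new in the product? A five-membered ring of three nitrogens and two carbons, a triazole, with no formal charge on any of its atoms. One level throughout, B3LYP-D3(BJ)/def2-SVP, gas phase, geometries and harmonic frequencies included; in this class two molecules meet at the saddle point; each barrier is taken from the separated molecules. At absolute zero the vibrations still hold energy, the zero-point energy; its change up to the saddle point corrects the electronic barrier. For this step the calculation gives 13.3 kcal/mol in electronic energy and 14.0 kcal/mol with zero-point energy: its correction is +0.7 kcal/mol. 177 steps counted for the class: a median correction of +0.7 kcal/mol, four in five between +0.5 kcal/mol and +0.9 kcal/mol; this step's correction lies inside that range. To estimate a further step of this class, add 0.7 kcal/mol to its electronic barrier and expect to be within 0.2 kcal/mol, as for at least four in five counted steps. On this step the rule predicts 14.0 kcal/mol, the calculation finds 14.0 kcal/mol, 0.0 kcal/mol away, inside the margin.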